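The forecaster thought first of a small ring falling apart in one motion. I start where it started, with the drawing. The reactant is `C[C@@:9]1([CH:7]=O)[CH2:1][NH:4]1`. It holds a three-membered ring made of C9, N4 and C1. C9 also carries a methyl group and a formyl group. The formyl carbon is C7, and its hydrogen is H7. The products are `C[CH:9]=[C:7]=O` and `[CH2:1]=[NH:4]`. I read off what must happen. C9-C1 breaks. C9-N4 breaks. C7-H7 breaks. C9-H7 forms. That leaves C1 and N4 joined to each other alone, and C9 joined to C7, to the methyl group and to H7.

Now the forecaster's reasoning. It reasoned that C9 would pass through a carbene-like state as its ring bonds let go. It reasoned that the shift of the hydrogen from the neighbouring carbon would then quench that centre. The forecaster judged the cutting of two sigma bonds at one carbon to be costly, and it thought that the opening of the ring and the new pi systems would not pay for it. The methyl group was expected to help the bare centre only slightly. The barrier should therefore stand above that of ordinary pericyclic steps. The forecaster argued that the hydrogen could move only once C9 was already detached from the ring. On that ground it expected a late transition state. C9-C1 should be stretched there, and C9-H7 should still be on its way to a bond.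

I go to the geometry. I take the ring carbon-carbon bond as my starting question. The optimised reactant has C9-C1 measuring 1.51 Å at the reactant end of the path. At the saddle point I find C9-C1 measuring 2.51 Å at the transition state. The forecast of 2.15 Å for C9-C1 was 0.36 Å too short. The ring carbon-nitrogen bond comes next. It begins with C9-N4 measuring 1.47 Å at the reactant end of the path, and the saddle point shows C9-N4 measuring 2.56 Å at the transition state.

Now the hydrogen. Where is H7 at the saddle point? The old bond starts with C7-H7 measuring 1.12 Å at the reactant end of the path. At the top, C9-H7 at the transition state, 1.79 Å, is longer than C7-H7, 1.17 Å. On the new bond to C9: the blind forecast of 1.45 Å for C9-H7 at the transition state was 0.34 Å too short.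

Lengths are one view. I want bond orders as well. A convention is needed: charges are IAO charges and bond orders are Wiberg bond orders in the IAO basis. For the two ring bonds, the bond order of C9-C1 at the transition state, 0.11, and that of C9-N4, 0.10, are about the same. For the old bond to hydrogen against the ring, the bond order of C7-H7 at the transition state, 0.70, is larger than that of C9-C1, 0.11. I turn these into progress. C9-C1 stands at 88% of its change in bond order at the transition state, and C9-N4 stands at 90% of its change in bond order. The hydrogen pair is next. C7-H7 stands at 22% of its change in bond order, and C9-H7 stands at 17% of its change in bond order. For the sequence I note that along the path C9-C1 changes before C9-H7, and along the path C7-H7 lags behind C9-N4. The calculation also says that the path has a single stage.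

What does the average say? On average the four forming and breaking bonds stand at 54% of their change in bond order at the transition state. As to where the saddle point lies, the blind forecast that the transition state would be late does not hold: the saddle point is central.

I check the mode that carries the molecule over the top. The frequencies give a single imaginary frequency of 326i cm-1. Within that motion, of the stretching of the four forming and breaking bonds in the imaginary mode, C9-H7 makes up 46%, and of the stretching of the four forming and breaking bonds in the imaginary mode, C7-H7 makes up 2%.

Only the energies remain. A convention again: unless something else is named, an energy here is an electronic energy at B3LYP-D3(BJ)/def2-SVP in the gas phase, and a barrier is counted from the minimum at the reactant end of the path. The two ends of the path are separated by a reaction energy of 12.2 kcal/mol in electronic energy between the minima at the two ends of the path at B3LYP-D3(BJ)/def2-SVP in the gas phase. How high is the top? I look at the other functionals on the same structures. One yields a barrier in electronic energy above the minimum at the reactant end of the path at M06-2X/def2-TZVP//B3LYP-D3(BJ)/def2-SVP in the gas phase that comes to 80.2 kcal/mol. Another yields a barrier in electronic energy above the minimum at the reactant end of the path at ωB97M-V/def2-TZVP//B3LYP-D3(BJ)/def2-SVP in the gas phase that comes to 76.3 kcal/mol. The level of the geometries itself has a barrier in electronic energy above the minimum at the reactant end of the path at B3LYP-D3(BJ)/def2-SVP in the gas phase that comes to 73.1 kcal/mol. The blind forecast of 62.0 kcal/mol for the barrier in electronic energy above the minimum at the reactant end of the path at B3LYP-D3(BJ)/def2-SVP in the gas phase was 11.1 kcal/mol too low.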